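`[N-:3]=[N+:6]=[O:1].CC(C)/[CH:2]=[CH:4]/C`

Let us begin with the ring of five reacting atoms at the saddle point, O1, C2, C4, N3 and N6, and put the step on the board: `[N-:3]=[N+:6]=[O:1].CC(C)/[CH:2]=[CH:4]/C>>CC(C)[C@H:2]1[O:1][N:6]=[N:3][C@@H:4]1C`.

The step drawn here, read from left to right, is a 1,3-dipolar cycloaddition of nitrous oxide to an alkene.

Reading the drawing, O1 is the oxygen end of nitrous oxide, N3 is its terminal nitrogen and N6 is the middle nitrogen. C2 carries the isopropyl group and C4 carries the methyl group. Two bonds form, O1-C2 and N3-C4. C2-C4 drops to a single bond, and O1-N6 drops to a single bond.

In the calculation, the saddle point and the minima on both sides are optimised at B3LYP-D3(BJ)/def2-SVP, and each further level is a single point on those geometries. How high is the saddle point, and how far does that number differ from one level to the next? What happens to the energy between the two ends of the step?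

The setting, unless another is named: electronic energy, B3LYP-D3(BJ)/def2-SVP, the gas phase, with a barrier measured from the separated molecules.

Our reference line carries a barrier of 22.6 kcal/mol in electronic energy above the separated molecules at B3LYP-D3(BJ)/def2-SVP in the gas phase. The next line, on the same basis set, carries a barrier of 28.4 kcal/mol in electronic energy above the separated molecules at B3LYP/def2-SVP//B3LYP-D3(BJ)/def2-SVP in the gas phase. Now we change the basis set and write down a barrier of 20.4 kcal/mol in electronic energy above the separated molecules at B3LYP-D3(BJ)/6-31G(d)//B3LYP-D3(BJ)/def2-SVP in the gas phase. A further change of basis set brings a barrier of 26.1 kcal/mol in electronic energy above the separated molecules at B3LYP-D3(BJ)/def2-TZVP//B3LYP-D3(BJ)/def2-SVP in the gas phase. Then we change the functional, back on the basis set of the geometry, and the board takes a barrier of 27.4 kcal/mol in electronic energy above the separated molecules at ωB97X-D/def2-SVP//B3LYP-D3(BJ)/def2-SVP in the gas phase. The bottom line carries a barrier of 27.7 kcal/mol in electronic energy above the separated molecules at ωB97X-D/6-311+G(d,p)//B3LYP-D3(BJ)/def2-SVP in the gas phase.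

Now the two ends of the step. We start this column with a reaction energy of -10.4 kcal/mol in electronic energy between the separate, relaxed molecules of the two sides at B3LYP-D3(BJ)/def2-SVP in the gas phase. Beside it stands a reaction energy of -5.1 kcal/mol in electronic energy between the separate, relaxed molecules of the two sides at B3LYP/def2-SVP//B3LYP-D3(BJ)/def2-SVP in the gas phase. The two changed basis sets bring a reaction energy of -15.0 kcal/mol in electronic energy between the separate, relaxed molecules of the two sides at B3LYP-D3(BJ)/6-31G(d)//B3LYP-D3(BJ)/def2-SVP in the gas phase and a reaction energy of -6.3 kcal/mol in electronic energy between the separate, relaxed molecules of the two sides at B3LYP-D3(BJ)/def2-TZVP//B3LYP-D3(BJ)/def2-SVP in the gas phase. The bottom pair of lines carries a reaction energy of -14.7 kcal/mol in electronic energy between the separate, relaxed molecules of the two sides at ωB97X-D/def2-SVP//B3LYP-D3(BJ)/def2-SVP in the gas phase and a reaction energy of -13.8 kcal/mol in electronic energy between the separate, relaxed molecules of the two sides at ωB97X-D/6-311+G(d,p)//B3LYP-D3(BJ)/def2-SVP in the gas phase.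

How far does each barrier stand from our reference line? We go down the board in the same order. For the single point on the basis set of the geometry, with B3LYP-D3(BJ)/def2-SVP as the reference, B3LYP/def2-SVP//B3LYP-D3(BJ)/def2-SVP gives a barrier, counted from the separated molecules, that is 5.8 kcal/mol higher, in electronic energy in the gas phase. Turning to the changed basis sets, with B3LYP-D3(BJ)/def2-SVP as the reference, B3LYP-D3(BJ)/6-31G(d)//B3LYP-D3(BJ)/def2-SVP gives a barrier, counted from the separated molecules, that is 2.2 kcal/mol lower, in electronic energy in the gas phase. On the line below, with B3LYP-D3(BJ)/def2-SVP as the reference, B3LYP-D3(BJ)/def2-TZVP//B3LYP-D3(BJ)/def2-SVP gives a barrier, counted from the separated molecules, that is 3.5 kcal/mol higher, in electronic energy in the gas phase. For the pair of lines at the bottom, with B3LYP-D3(BJ)/def2-SVP as the reference, ωB97X-D/def2-SVP//B3LYP-D3(BJ)/def2-SVP gives a barrier, counted from the separated molecules, that is 4.8 kcal/mol higher, in electronic energy in the gas phase. And on the bottom line, with B3LYP-D3(BJ)/def2-SVP as the reference, ωB97X-D/6-311+G(d,p)//B3LYP-D3(BJ)/def2-SVP gives a barrier, counted from the separated molecules, that is 5.1 kcal/mol higher, in electronic energy in the gas phase.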